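The bonds to be made and broken can be read from `C[C:4]([CH3:1])=[C:3](C)[N-:7][N+:10]#[C:5]C1CCC1>>C[C:4](=[CH2:1])/[C:3](C)=[N:7]\[N:10]=[CH:5]\C1CCC1`: H1-C5 has to form and H1-C1 has to break. As drawn, from left to right, this step is a [1,6] shift of hydrogen from a methyl group, cis to the dipole on the far carbon of the vinyl group, to the nitrile carbon of an N-vinyl nitrile imine, giving an azine. This shift is one of two rival steps of this nitrile imine, and this calculation does not show it to beat the other, ring closure to a 4H-pyrazole. The reactant carries a formal negative charge on N7 and a formal positive charge on N10, and N10 is joined to C5 by a triple bond. C5 bears a cyclobutyl group and no hydrogen. N7 is also bonded to C3, which bears a methyl group and is joined by a double bond to C4. C4 bears two methyl groups, and C1 is the carbon of one of them, with H1 among its three hydrogens. The atoms C1, C4, C3, N7, N10 and C5 make up an open chain of six heavy atoms. The product has no formal charges. In it, C5 bears the former H1 and is joined to N10 by a double bond, while C1 is a methylene end with two hydrogens. C1-C4 rises to a double bond, C3-N7 rises to a double bond, and C4-C3 drops to a single bond. The geometries come from B3LYP-D3(BJ)/def2-SVP; the barriers, electronic energies in the gas phase, count from the reactant at its lowest located minimum. The barrier of this step: 23.8 kcal/mol at B3LYP-D3(BJ)/def2-SVP; 24.9 kcal/mol at ωB97M-V/def2-TZVP; the move, +1.1 kcal/mol. The moves of 99 steps computed alike in its class have the median +1.3 kcal/mol; eight of ten are found in the span from -0.2 kcal/mol to +2.3 kcal/mol: this step lies inside that span. The steps scatter around the class's median move, +1.3 kcal/mol, by more than its size, so mind the allowance first; for a next step computed alike, put the ωB97M-V/def2-TZVP barrier at the B3LYP-D3(BJ)/def2-SVP barrier plus the class's median, allowance 1.5 kcal/mol: for eight of ten or more of the counted steps the allowance was enough. Before anything is added, this step's two barriers stand 1.1 kcal/mol apart; with the median added the sum reads 25.1 kcal/mol and misses by 0.2 kcal/mol: within the allowance. The 99 steps counted do not include this step.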